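`CO[C:11]1=[CH:9][C@@H:3]2[CH:4]=[CH:6][C@@:2]1(C)[C:10](=O)[O:8]2>>CO[c:11]1[c:2](C)[cH:6][cH:4][cH:3][cH:9]1.O=[C:10]=[O:8]`

`C[C@:2]12[CH:6]=[CH:4][C@H:3]([O:8][C:10]1=O)[CH:9]=[C:11]2CO>>C[c:2]1[cH:6][cH:4][cH:3][cH:9][c:11]1CO.O=[C:10]=[O:8]`

Each of the two reactions drawn here, read from left to right, is a retro-Diels-Alder loss of carbon dioxide from the bicyclic adduct of a 2-pyrone and an alkyne.

Both reactants share one bicyclic skeleton. A six-membered carbon ring runs through C2, C11, C9, C3, C4 and C6, with double bonds between C9 and C11 and between C4 and C6. A two-atom bridge spans the ring atoms C2 and C3: the carbonyl carbon C10 sits on C2, the oxygen O8 sits on C3, and C10 and O8 are joined as a cyclic ester. C2 carries a methyl group in both reactants. In both reactions two bonds break, C2-C10 and C3-O8, and no new bond forms between atoms that were apart. The bridge departs as carbon dioxide, made up of C10, O8 and the carbonyl oxygen. The six ring atoms remain and end as a benzene ring. The one change lies on C11: the methoxy member has a methoxy group there, attached through its oxygen, and the hydroxymethyl member has a hydroxymethyl group, attached through its carbon. No bond at C11 breaks; its neighbour C2 is one end of a breaking bond. In each benzene product, this group and the methyl group stand on adjacent ring carbons.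

The two barriers have the same kind of zero: the reactant at its lowest located minimum; which barrier is the lower is said only for gaps over 1.0 kcal/mol; every barrier below is an electronic energy at B3LYP-D3(BJ)/def2-SVP; one set of geometries, from the gas phase, serves both media. The barriers in the gas phase are 12.4 kcal/mol for the methoxy member and 14.0 kcal/mol for the hydroxymethyl member: the methoxy member has the lower barrier, by 1.6 kcal/mol. In a conductor-like polarizable continuum model of toluene, the methoxy member has a barrier of 11.4 kcal/mol and the hydroxymethyl member one of 13.3 kcal/mol; between the two lies a gap of 1.9 kcal/mol, the methoxy member being the lower. Between the gas phase and the conductor-like model of toluene the two barriers move by -1.0 kcal/mol (the methoxy member) and -0.7 kcal/mol (the hydroxymethyl member); the gap, the hydroxymethyl member's barrier less the methoxy member's, goes from +1.6 kcal/mol to +1.9 kcal/mol: a move of 0.3 kcal/mol. For the 329 pairs counted in this class, which 247 reactions make up, a single barrier moves by a median of 0.5 kcal/mol, the gap of a pair by a median of 0.2 kcal/mol, signs left aside; eight of ten gaps stay within 0.4 kcal/mol; where the gap is called in the gas phase, in 129 pairs, the order holds in the conductor-like model of toluene in 115, turns in none and is too close to call in 14; this pair is among those counted. For a further pair of this class, the estimate of the gap in the conductor-like model of toluene is the gap in the gas phase, to within 0.4 kcal/mol in eight cases of ten; against a gap's 0.2 kcal/mol, a barrier's own median move is 0.5 kcal/mol: twice as much or more; how true the continuum model is lies outside these numbers. With 0.3 kcal/mol, the move of this pair's gap lies within the allowance of 0.4 kcal/mol; the order of the two holds, with the methoxy member the lower in the gas phase as in the conductor-like model of toluene.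

How often such an estimate holds was counted on some computed cases of the class; for further cases it may hold less often.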